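`c1ccc([C:3]([O:4][CH2:5][CH:2]=[CH2:9])=[S:6])cc1>>c1ccc([C:3](=[O:4])[S:6][CH2:9][CH:2]=[CH2:5])cc1`

`N#C[C:3]([O:4][CH2:5][CH:2]=[CH2:9])=[S:6]>>N#C[C:3](=[O:4])[S:6][CH2:9][CH:2]=[CH2:5]`

Each of the two reactions drawn here, read from left to right, is a [3,3] rearrangement of an O-allylic thiono compound to the S-allylic thiolo compound, drawn as one step.

One group separates the two structures: C3 carries a phenyl ring in the phenyl member and a cyano group in the cyano member. In both reactants C3 is double-bonded to S6 and single-bonded to O4. O4 carries the allyl chain: C5 is the methylene carbon bonded to O4, C2 is the middle carbon, and C9 is the terminal methylene carbon, joined to C2 by a double bond. In both reactions S6-C9 forms and O4-C5 breaks. C3-O4 rises to a double bond, S6-C3 drops to a single bond, C5-C2 rises to a double bond and C2-C9 drops to a single bond. The changed group is attached at C3, an atom that neither gains nor loses a bonded neighbour; C3 stands next to O4, which loses a bond, and next to S6, which gains one. No atom of the phenyl ring or of the cyano group takes part in a bond that forms or breaks. The products carry the allyl chain on S6 through C9, with C5 as its terminal methylene carbon, and C3 is a carbonyl carbon bearing the changed group.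

At 1.0 kcal/mol or less a gap counts as too close to call; for either member a barrier is the height above the reactant at its lowest located minimum; both media are asked on one set of geometries, optimised in the gas phase; electronic energy and the level B3LYP-D3(BJ)/def2-SVP hold for every barrier here. In the gas phase one finds a barrier of 28.3 kcal/mol for the phenyl member and of 25.9 kcal/mol for the cyano member; the cyano member's is the lower by 2.4 kcal/mol. The phenyl member's barrier stands at 25.9 kcal/mol and the cyano member's at 22.3 kcal/mol in a conductor-like polarizable continuum model of acetonitrile: the two lie 3.6 kcal/mol apart, and the cyano member has the lower barrier. With the change of medium the phenyl member's barrier moves by -2.4 kcal/mol and the cyano member's by -3.6 kcal/mol; taken as the cyano member's barrier less the phenyl member's, the gap is -2.4 kcal/mol in the gas phase and -3.6 kcal/mol in the conductor-like model of acetonitrile, a move of 1.2 kcal/mol. With 143 pairs of 121 reactions of this class counted, 1.6 kcal/mol is the median size of a barrier's move and 0.5 kcal/mol that of a gap's; eight of ten gaps move by 1.3 kcal/mol or less; where the gap is called in the gas phase, in 79 pairs, the order holds in the conductor-like model of acetonitrile in 53, turns in none and is too close to call in 26; this pair is one of those counted. If a further pair of this class is in question, the gap in the conductor-like model of acetonitrile is estimated as the gap in the gas phase, plus or minus 1.3 kcal/mol in eight cases of ten; a single barrier is another matter: its median move, 1.6 kcal/mol, is at least twice the gap's, 0.5 kcal/mol; the 1.3 kcal/mol comes from the spread of the gaps' moves and holds nothing of the error of the continuum model. With 1.2 kcal/mol, the move of this pair's gap lies within the 1.3 kcal/mol that eight of ten keep; the order of the two holds, with the cyano member the lower in the gas phase as in the conductor-like model of acetonitrile.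

How often such an estimate holds was counted on some computed cases of the class; for further cases it may hold less often.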